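Start with what the drawing settles. In `C[S@:3](=O)[O:8][CH2:5][C:4]#[C:2]c1ccccc1>>C[S@:3](=O)(=[O:8])[C:2](c1ccccc1)=[C:4]=[CH2:5]` the alkyne carbon C2 carries the phenyl group, C4 is its alkyne partner, C5 is a methylene joined to O8, and O8 is joined to S3, which bears a methyl group and a doubly bonded oxygen. The other member, `COC[C:2]#[C:4][CH2:5][O:8][S@:3](C)=O`, differs in one place: a methoxymethyl group stands on C2 in place of the phenyl group. In both reactions C2-S3 forms and C5-O8 breaks. The varied group sits on C2, an atom that gains a bond.

What should this change do to the barrier? The forecaster pictured a partial positive charge spread over C5, C4 and C2 at the transition state. It reasoned that a phenyl group on C2 would stabilise this charge. The methoxymethyl group was thought to give no such help. The forecaster expected the phenyl member to have the lower barrier, and it guessed a definite size for the gap.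

What follows is electronic energy at ωB97M-V/def2-TZVP on geometries from B3LYP-D3(BJ)/def2-SVP in the gas phase wherever nothing else is named, with each barrier counted from the reactant at its lowest located minimum. The blind forecast that the phenyl member would have the lower barrier does not hold: the barrier in electronic energy above the reactant at its lowest located minimum at ωB97M-V/def2-TZVP//B3LYP-D3(BJ)/def2-SVP in the gas phase for the phenyl member, 28.6 kcal/mol, is higher than that for the methoxymethyl member, 24.9 kcal/mol. As for the size of the gap, the blind forecast of 2.5 kcal/mol for the gap by which the phenyl member would lie below the other, both barriers taken in electronic energy above the reactant at its lowest located minimum at ωB97M-V/def2-TZVP//B3LYP-D3(BJ)/def2-SVP in the gas phase, came out 6.2 kcal/mol too large. With the methoxymethyl group on C2, the barrier in electronic energy above the reactant at its lowest located minimum at ωB97M-V/def2-TZVP//B3LYP-D3(BJ)/def2-SVP in the gas phase of the methoxymethyl member lies 3.7 kcal/mol below that of the phenyl member.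

Two things must now be known about each transition state: how far each bond has come and how long it is. The bond orders are of Wiberg's kind, in the IAO basis, at B3LYP-D3(BJ)/def2-SVP. The group stands on C2, so the bond to ask about next is C2-S3. How far has it come? The share of its change in bond order that C2-S3 has made at the transition state of the methoxymethyl member, 88%, is larger than that at the transition state of the phenyl member, 82%. And how long is it at that point? C2-S3 at the transition state of the methoxymethyl member, 1.92 Å, is shorter than that bond at the transition state of the phenyl member, 1.96 Å.

What of the bond that breaks, C5-O8? The two members are about the same in the C5-O8 distance and the share of its change in bond order that C5-O8 has made, all at the transition state. Which of the two bonds is further along within each member? At the transition state of the phenyl member, C5-O8 is less advanced than C2-S3, and at the transition state of the methoxymethyl member, C5-O8 is less advanced than C2-S3. Where on the path does the saddle point stand? The transition state is central in both members.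

Where does each step end? The reaction energy in electronic energy between the separate, relaxed molecules of the two sides at ωB97M-V/def2-TZVP//B3LYP-D3(BJ)/def2-SVP in the gas phase for the methoxymethyl member, -15.3 kcal/mol, is lower than that for the phenyl member, -10.9 kcal/mol.

One comparison remains. The barrier in electronic energy above the reactant at its lowest located minimum at B3LYP-D3(BJ)/def2-SVP in the gas phase for the methoxymethyl member, 31.2 kcal/mol, is lower than that for the phenyl member, 34.0 kcal/mol.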